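`COC(OC)[N+:8]([B-:4](Cl)(Cl)[CH2:6][CH:1]=[CH2:5])=[CH2:7]>>COC(OC)[N:8]([B:4](Cl)Cl)[CH2:7][CH2:5][CH:1]=[CH2:6]`

`CC(C)(C)[N+:8]([B-:4](Cl)(Cl)[CH2:6][CH:1]=[CH2:5])=[CH2:7]>>CC(C)(C)[N:8]([B:4](Cl)Cl)[CH2:7][CH2:5][CH:1]=[CH2:6]`

The two reactions drawn here belong to one class: read from left to right, each is a transfer of the allyl group from boron to the imine carbon within the adduct of an allylborane with an imine, over a ring of six, giving an aminoborane.

The single change between the two structures is the group on N8: in the dimethoxymethyl member it is a carbon bearing one hydrogen and two methoxy groups, and in the tert-butyl member a carbon bearing three methyl groups. Everything else is common to both. Each reactant is an uncharged molecule with two opposite formal charges. B4 is negative and carries two chlorine atoms and the allyl chain of C6, C1 and C5, whose double bond lies between C1 and C5. N8 is positive and carries the methylene end C7 by a double bond. In both members C5-C7 forms and C6-B4 breaks; C1-C6 rises to a double bond, C5-C1 drops to a single bond, and N8-C7 drops to a single bond. The reacting atoms C5, C1, C6, B4, N8 and C7 form a ring of six. The varied group lies outside this ring, attached to N8, which is an end of neither C5-C7 nor C6-B4 and stands next to both C7 and B4. In each product N8 bears the varied group, B4 with its two chlorine atoms, and a chain of C7, C5, C1 and C6 that ends in the C1-C6 double bond.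

No structure is optimised anew for either level: the geometries are those of B3LYP-D3(BJ)/def2-SVP; the barriers are given in electronic energy, in the gas phase; both members' barriers are counted from the reactant at its lowest located minimum; gaps of 1.0 kcal/mol or less are left uncalled.

At M06-2X/def2-TZVP the barrier is 5.7 kcal/mol for the dimethoxymethyl member and 10.0 kcal/mol for the tert-butyl member, a gap of 4.3 kcal/mol with the dimethoxymethyl member as the lower.

At ωB97M-V/def2-TZVP one finds a barrier of 5.9 kcal/mol for the dimethoxymethyl member and of 10.5 kcal/mol for the tert-butyl member, a gap of 4.6 kcal/mol with the dimethoxymethyl member as the lower.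

Going from M06-2X/def2-TZVP to ωB97M-V/def2-TZVP, the barrier of the dimethoxymethyl member moves by +0.2 kcal/mol, that of the tert-butyl member by +0.5 kcal/mol; the gap between the two, counted as the tert-butyl member's barrier less the dimethoxymethyl member's, changes from +4.3 kcal/mol to +4.6 kcal/mol, by 0.3 kcal/mol.

Taking the counted pairs of the class together, 101 pairs of 97 reactions, the same change of level moves a barrier by 0.9 kcal/mol in the median and a pair's gap by 0.2 kcal/mol, sizes without sign; eight of ten gaps move by 0.4 kcal/mol or less; where the gap is called at M06-2X/def2-TZVP, in 78 pairs, the order holds at ωB97M-V/def2-TZVP in 76, turns in none and is too close to call in 2; the count takes in this pair too.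

As for a further pair of this class, take the gap at M06-2X/def2-TZVP as the estimate of the gap at ωB97M-V/def2-TZVP, usually to within 0.4 kcal/mol; against a gap's 0.2 kcal/mol, a barrier's own median move is 0.9 kcal/mol: twice as much or more; what is counted is what the change of level does to a pair's gap, not the error of either level.

Here the gap moves by 0.3 kcal/mol, which is within the allowance of 0.4 kcal/mol; the pair's order holds: the dimethoxymethyl member has the lower barrier at M06-2X/def2-TZVP and at ωB97M-V/def2-TZVP.

How often such an estimate holds was counted on some computed cases of the class; for further cases it may hold less often.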